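What is the barrier of the step `N#CC[C:3]#[N+:1][S-:4].C[C:9](C)=[CH:6]CC#N>>C[C:9]1(C)[S:4][N:1]=[C:3](CC#N)[C@H:6]1CC#N`, and what does each way of quoting it give?

On the left, C3 bears a cyanomethyl group and is triply bonded to N1, which carries S4 at the end of the chain. N1 holds the formal positive charge and S4 the formal negative one. In the other molecule, C9 bears two methyl groups, C6 bears one hydrogen and a cyanomethyl group, and C6-C9 is the double bond. C3-C6 and S4-C9 form. C6-C9 drops to a single bond, and C3-N1 goes from triple as drawn to double as drawn. The product as drawn holds a five-membered ring.

As drawn, from left to right, this step is a 1,3-dipolar cycloaddition of a nitrile sulfide to an alkene.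

The forecaster reasoned that a nitrile sulfide is an intrinsically reactive dipole with a small distortion cost. The carbon C9 was thought to add some cost at the sulfur end. The cyanomethyl group on C3 should lower the orbitals of the dipole and help the match with the alkene. The cyanomethyl arm on C6 should keep that electronic push modest. The forecaster concluded that the barrier should be low. The reaction energy should be strongly negative. The forecaster reasoned that the high-energy dipole and the alkene pi bond are traded for two new single bonds and a carbon-nitrogen double bond. The forecaster judged that weak carbon-sulfur bonds and the new quaternary ring carbon temper that gain.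

For what follows, energies are given in electronic energy at ωB97M-V/def2-TZVP//B3LYP-D3(BJ)/def2-SVP in the gas phase, unless something else is named, and a barrier is counted from the separated molecules.

The step has a barrier in electronic energy above the separated molecules at ωB97M-V/def2-TZVP//B3LYP-D3(BJ)/def2-SVP in the gas phase that comes to 6.9 kcal/mol.

The blind forecast of 13.0 kcal/mol for the barrier in electronic energy above the separated molecules at ωB97M-V/def2-TZVP//B3LYP-D3(BJ)/def2-SVP in the gas phase came out 6.1 kcal/mol too high.

Next on the ladder comes a barrier in electronic energy with zero-point energy above the separated molecules at ωB97M-V/def2-TZVP//B3LYP-D3(BJ)/def2-SVP in the gas phase that comes to 7.8 kcal/mol.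

Then comes a barrier in enthalpy above the separated molecules at ωB97M-V/def2-TZVP//B3LYP-D3(BJ)/def2-SVP in the gas phase that comes to 7.3 kcal/mol.

The first free energy is a barrier in free energy (harmonic, 1 atm) above the separated molecules at ωB97M-V/def2-TZVP//B3LYP-D3(BJ)/def2-SVP in the gas phase that comes to 21.8 kcal/mol.

Going from electronic energy to free energy (harmonic, 1 atm) at B3LYP-D3(BJ)/def2-SVP in the gas phase raises the barrier, counted from the separated molecules, by 14.9 kcal/mol.

The treatment of low modes after Grimme gives each vibration an entropy between that of a harmonic oscillator and that of a free rotor, the softer the vibration, the closer to the rotor, while zero-point energy and enthalpy stay harmonic.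

With that treatment the step has a barrier in free energy (low modes after Grimme, 1 atm) above the separated molecules at ωB97M-V/def2-TZVP//B3LYP-D3(BJ)/def2-SVP in the gas phase that comes to 22.1 kcal/mol.

The other standard state, on the harmonic treatment, brings a barrier in free energy (harmonic, 1 M) above the separated molecules at ωB97M-V/def2-TZVP//B3LYP-D3(BJ)/def2-SVP in the gas phase that comes to 19.9 kcal/mol.

The same standard state, with the low modes after Grimme, brings a barrier in free energy (low modes after Grimme, 1 M) above the separated molecules at ωB97M-V/def2-TZVP//B3LYP-D3(BJ)/def2-SVP in the gas phase that comes to 20.2 kcal/mol.

Where does the step lead?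

The path has a reaction energy in electronic energy between the minima at the two ends of the path at ωB97M-V/def2-TZVP//B3LYP-D3(BJ)/def2-SVP in the gas phase that comes to -44.7 kcal/mol.

The same path shows a reaction energy in electronic energy between the minima at the two ends of the path at B3LYP-D3(BJ)/def2-SVP in the gas phase that comes to -34.5 kcal/mol.

The step shows a reaction energy in electronic energy between the separate, relaxed molecules of the two sides at ωB97M-V/def2-TZVP//B3LYP-D3(BJ)/def2-SVP in the gas phase that comes to -57.8 kcal/mol.

The blind forecast of -42.0 kcal/mol for the reaction energy in electronic energy between the separate, relaxed molecules of the two sides at ωB97M-V/def2-TZVP//B3LYP-D3(BJ)/def2-SVP in the gas phase came out 15.8 kcal/mol too high.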